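On seeing the structures, the forecaster thought of an alcohol adding across a carbon-nitrogen double bond with the usual polarity turned round. The reactants are `NC(=O)C[N:1]=[CH2:4]` and `C[OH:2]`, and the product is `C[O:2][N:1](CC(N)=O)[CH3:4]`. What has to change can be read off these drawings. N1-O2 forms. C4-H2 forms. O2-H2 breaks. The double bond C4-N1 drops to a single bond. The four reacting atoms close a ring of four at the transition state.

What would one have to know to put a height on such a step? The forecaster reasoned that a four-membered cyclic arrangement should be orbitally unfavourable. It reasoned that the hydrogen would be handed to the electrophilic end of the imine, while the nucleophilic oxygen would be forced onto nitrogen. The forecaster argued that the new nitrogen-oxygen bond should be weak and troubled by repulsion between lone pairs. It thought that the amide group would draw electron density from the nitrogen and should add something to the cost. The methyl group of the alcohol was expected to be a spectator. From all this a very high barrier was expected.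

Where would the saddle point lie between the two sides? The forecaster reasoned that two strong contributions would be exchanged for one strong and one weak bond, so that the balance should be close to thermoneutral. The forecaster concluded that the transition state should be central. It pictured the hydrogen about equidistant between oxygen and carbon, and it expected the hydrogen to sit somewhat closer to oxygen.

Now the calculation. What are the distances in the ring? The saddle point shows C4-H2 at 1.25 Å and N1-O2 at 2.06 Å and O2-H2 at 1.42 Å at the transition state. How much bonding do these distances carry? A convention is needed for that: charges are IAO charges and bond orders are Wiberg bond orders in the IAO basis, at B3LYP-D3(BJ)/def2-SVP on the data set's geometries. The calculation gives a bond order of 0.57 for C4-H2 at the transition state, a bond order of 0.32 for O2-H2 and a bond order of 0.52 for N1-O2. The former double bond shows a bond order of 1.32 for C4-N1. On the two bonds to the hydrogen: O2-H2 and C4-H2 are about equally far along at the transition state. On the three bonds as a group: on average the three forming and breaking bonds stand at 59% of their change in bond order at the transition state. Where does the charge sit in the ring? The calculation gives a charge of 0.25 e on H2 and a charge of -0.31 e on C4, beside a charge of -0.48 e on O2 and a charge of -0.09 e on N1.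

How high does the saddle point stand, and by what convention? For the energies, what follows is electronic energy at B3LYP-D3/TZVP in the gas phase wherever nothing else is named, with each barrier counted from the separate reactants, each as the data set optimised it on its own. The RGD1 data set reports no path followed from this saddle point at a DFT level; it assigned the saddle point to this reaction with a trained classifier; the energies, at B3LYP-D3/TZVP, are the set's own, and the bond orders and charges are ours, at B3LYP-D3(BJ)/def2-SVP on the set's geometries. The calculation gives a barrier of 75.7 kcal/mol in electronic energy at B3LYP-D3/TZVP in the gas phase (above the separate reactants, each as the data set optimised it on its own). What is the balance between the two sides? The calculation gives a reaction energy of 15.2 kcal/mol in electronic energy at B3LYP-D3/TZVP in the gas phase (between the molecules of the two sides, each as the data set optimised it on its own). At this level the calculation puts the reaction further uphill than the nearly thermoneutral balance that was forecast. For the way back it gives a reverse barrier of 60.5 kcal/mol in electronic energy at B3LYP-D3/TZVP in the gas phase (above the product as the data set optimised it on its own).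

That leaves the verdicts, item by item. On the height: the blind forecast of 55.0 kcal/mol for the barrier in electronic energy at B3LYP-D3/TZVP in the gas phase (above the separate reactants, each as the data set optimised it on its own) came out 20.7 kcal/mol too low. On the forming bond to hydrogen: the blind forecast of 1.40 Å for C4-H2 at the transition state came out 0.15 Å too long, which counts as a hit. On the breaking bond to hydrogen: the forecast of 1.25 Å for O2-H2 came out 0.17 Å too short. On the place of the saddle point: the blind forecast that the transition state would be central holds: the saddle point is central.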